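`CC(C)C/[CH:6]=[CH:2]/[CH2:4][SiH:5](C)C>>CC(C)C[C@H:6]([CH:2]=[CH2:4])[SiH:5](C)C` and `C[SiH:5](C)[CH2:4]/[CH:2]=[CH:6]/c1ccncc1>>C[SiH:5](C)[C@H:6](c1ccncc1)[CH:2]=[CH2:4]`.

The pair shown is made of two reactions of a single class: each time, from left to right as drawn, a 1,3-silyl shift of an allylsilane.

The single change between the two structures is the group on C6: an isobutyl group in the isobutyl member, a 4-pyridyl group in the 4-pyridyl member. The isobutyl group is attached through its methylene carbon, the 4-pyridyl group through the ring carbon opposite the nitrogen. On the left-hand side of each reaction, Si5, which carries a hydrogen and two methyl groups, is bonded to the methylene carbon C4. C4 is bonded to C2, and C2 is double-bonded to C6, with a trans arrangement across that double bond. On the right-hand side, Si5 is bonded to C6, and C2 and C4 make up a terminal vinyl group on C6. The new bond is Si5-C6, and Si5-C4 is lost. C4-C2 rises to a double bond, and C2-C6 drops to a single bond. The changed group sits directly on C6 on each side: on the left on a carbon of the double bond, on the right on a stereocentre that also bears Si5, C2 and a hydrogen.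

The structures of reactants and products were optimised once, in the gas phase, and both media use them; the reaction energies compared are electronic ones, from the single level B3LYP-D3(BJ)/def2-SVP; which member has the lower, that is the more negative, reaction energy is said only for differences above 1.0 kcal/mol; either member's reaction energy is a difference between the reactant and the product, each at its lowest located minimum: right-hand side less left-hand side.

For the reaction energy in the gas phase the calculation returns 3.2 kcal/mol for the isobutyl member and 5.2 kcal/mol for the 4-pyridyl member: a difference of 2.0 kcal/mol, and the isobutyl member lies lower.

In a conductor-like polarizable continuum model of acetonitrile, 3.2 kcal/mol is computed as the reaction energy of the isobutyl member, 5.4 kcal/mol as that of the 4-pyridyl member; the two differ by 2.2 kcal/mol, with the isobutyl member the lower.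

Run the 4-pyridyl member's reaction forwards and the isobutyl member's backwards, on paper: the energy of that exchange is the 4-pyridyl member's reaction energy less the isobutyl member's.

The step from the gas phase to the conductor-like model of acetonitrile changes the reaction energy of the isobutyl member by 0.0 kcal/mol and that of the 4-pyridyl member by +0.2 kcal/mol; with its sign, the difference is +2.0 kcal/mol before and +2.2 kcal/mol after the change, 0.2 kcal/mol apart.

Within the class (253 counted pairs from 195 reactions), a pair's difference changes by a median of 0.2 kcal/mol, against 0.1 kcal/mol for a reaction energy alone, both as sizes; in eight pairs out of ten the change is 0.5 kcal/mol or less; of 141 pairs with a lower member in the gas phase, that member is still the lower in the conductor-like model of acetonitrile in 130, the other one in none, and the call is too close in 11; this pair was itself counted for the class.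

For one more pair from the class, take the difference in the conductor-like model of acetonitrile to be its value in the gas phase: within 0.5 kcal/mol of that value eight times out of ten; in 130 of the 141 ranked pairs the lower member stays the same; single reaction energies are shifted no more than differences in this class: 0.1 kcal/mol against 0.2 kcal/mol in the median; whether the continuum model is right in itself, these counts do not say.

Carried over unchanged, this pair's difference would be off by 0.2 kcal/mol, within the 0.5 kcal/mol allowed; the ranking is the same both times: the isobutyl member lies lower in the gas phase and in the conductor-like model of acetonitrile.

How often such an estimate holds was counted on some computed cases of the class; for further cases it may hold less often.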